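The ring of reacting atoms at the transition state of `[CH:6]#[N+:1][O-:8].C=CCOC(=O)[CH:4]=[CH2:9]>>C=CCOC(=O)[C@H:4]1[CH:6]=[N:1][O:8][CH2:9]1` has five members: C6, N1 and O8 from one partner, C4 and C9 from the other. At the transition state the ester carbonyl group is s-trans to the reacting C4-C9 double bond. One partner, `[CH:6]#[N+:1][O-:8]`, is formonitrile oxide, a chain of three heavy atoms: C6 carries one hydrogen and a triple bond to N1, N1 bears the formal positive charge, and O8 bears the formal negative charge. The other partner, `C=CCOC(=O)[CH:4]=[CH2:9]`, is the allyl ester of acrylic acid. It holds two carbon-carbon double bonds. The one that reacts is C4-C9, where C4 is bound to the carbonyl carbon of the ester group and C9 is a methylene end. The double bond of the allyl group stands unchanged in the product. The ends of the chain, C6 and O8, are joined through N1, and C4 and C9 are directly bonded, so C6-C4 and O8-C9 form and a ring closes. C6-C4 forms between the carbon end of the chain and the carbon bearing the ester group. O8-C9 forms between the oxygen end of the chain and the methylene end. C4-C9 drops to a single bond. The product, `C=CCOC(=O)[C@H:4]1[CH:6]=[N:1][O:8][CH2:9]1`, is an isoxazoline: its five-membered ring runs from C4 through C6, N1, O8 and C9 back to C4, with a double bond between C6 and N1. C4 bears the ester group and is a stereocentre as drawn. Every atom of both partners ends up in this one product, and nothing leaves. What remains to be asked is how high the barrier to this ring closure stands.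

Each number in a solvent rests on single points at the gas-phase geometries, in electronic energy at B3LYP-D3(BJ)/def2-SVP, and is set against the gas phase; the barrier is counted from the complex of the two partners; up to 0.5 kcal/mol counts as about the same. The calculation gives a barrier of 14.6 kcal/mol in the gas phase. With the conductor-like model, acetonitrile lowers the barrier by 0.2 kcal/mol; toluene lowers it by 0.1 kcal/mol: both count as about the same as in the gas phase. With SMD, acetonitrile lowers the barrier by 0.5 kcal/mol; toluene lowers it by 0.1 kcal/mol: both count as about the same as in the gas phase. The conductor-like model and SMD lie within 0.5 kcal/mol of each other in the barrier, for each solvent. By charge is meant the IAO charge. The labelled atoms are C6, N1 and O8 of the chain and C4 and C9 of the reacting double bond; at them C6-C4 and O8-C9 form, C4-C9 drops to a single bond, and C6-N1 goes from a triple bond as drawn to a double bond. Signs aside, the labelled atoms bear 0.22 e less charge at the transition state than at the reactant end of the path. In every 100 steps computed alike whose labelled atoms bear over 0.10 e less charge, signs aside, at the transition state, acetonitrile in the conductor-like model lowers the barrier in 31, raises it in 33 and leaves it about the same in 36: this step belongs to the 36 with about the same barrier; in SMD acetonitrile leaves this step's barrier about the same.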